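Student: What does this step do to the bicycle, and how is its barrier to be read?

Tutor: Start with the groups at the reacting atoms in `CC(=O)N(C)[C@@]1(C)C[C@:8]2(C)[N:4]=[N:2][C@H:9]1[N:6]=[N:5]2>>CC(=O)N(C)[C@@]1(C)C[C:8](C)=[N:4][N:2]=[CH:9]1.[N:6]#[N:5]`. C8 carries a methyl group and C9 a hydrogen, and these two bridgehead carbons stand at the ends of three bridges. As drawn, from left to right, this step is a retro-Diels-Alder loss of dinitrogen from the bicyclic adduct of an azine and an alkene. One bridge holds N4 and N2, joined by a double bond, with N4 on C8 and N2 on C9. Another holds N5 and N6, also joined by a double bond, with N5 on C8 and N6 on C9. The third bridge is saturated: a methylene group on C8, then a quaternary carbon on C9. That quaternary carbon bears a methyl group and the nitrogen of an amide, and this nitrogen in turn bears a methyl group and an acetyl group. The amide group thus stands on the neighbour of C9, and the methylene group is the neighbour of C8. Any two bridges make a six-membered ring with the bridgeheads, so the skeleton holds three such rings.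

Now the bonds that change. C8-N5 breaks, and N6-C9 breaks: these are the two single bonds that tie the bridge of N5 and N6 to the bridgeheads. N5-N6 rises to a triple bond, and this pair of atoms departs as dinitrogen, `N#N`. C8-N4 rises to a double bond, C9-N2 rises to a double bond, and N2-N4 drops to a single bond. As drawn, the methyl group on C8, the hydrogen on C9 and the amide group keep their places. What is new in `CC(=O)N(C)[C@]1(C)C=NN=C(C)C1` is one six-membered ring with no bridge left, holding two carbon-nitrogen double bonds linked through a nitrogen-nitrogen single bond. B3LYP-D3(BJ)/def2-SVP for energies, geometries and harmonic frequencies alike, an ideal gas at 298.15 K and 1 atm; in this class one molecule passes through the saddle point, and barriers count from the reactant at its lowest located minimum. From electronic to Gibbs free energy a barrier adds three changes: zero-point energy, thermal enthalpy, and entropy times minus the temperature. A correction of -2.2 kcal/mol leads from 10.0 kcal/mol in electronic energy to 7.8 kcal/mol in free energy. The entropy term alone comes to -0.6 kcal/mol: a single molecule keeps its translation and nearly all its rotation on the way to the saddle point. Over 214 counted reactions of the class: a median of -2.2 kcal/mol, -2.4 kcal/mol to -1.9 kcal/mol for four in five; here it lies inside that range. What to try on a further reaction of the class: take off 2.2 kcal/mol, allow a margin of 0.3 kcal/mol; at least four cases in five stayed inside that. Here: 7.8 kcal/mol with the median correction, 7.8 kcal/mol by the calculation: 0.0 kcal/mol apart, inside the margin.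

How often such an estimate holds was counted on some computed cases of the class; for further cases it may hold less often.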